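`CO[C:8]1=[C:4](N(C)C(C)=O)[C@H:2]2CC[C@@H:7]1[C:1]2=[O:3]`

Start with the bonds: C2-C1 and C7-C1 are the two that have to break, and you can read them off the reaction as drawn, `CO[C:8]1=[C:4](N(C)C(C)=O)[C@H:2]2CC[C@@H:7]1[C:1]2=[O:3]>>CO[C:8]1=[CH:7]CC[CH:2]=[C:4]1N(C)C(C)=O.[C-:1]#[O+:3]`. What does that do to the molecule? C1 is the carbonyl carbon, joined to O3 and bridging C2 and C7, so with both bonds gone it leaves with O3 as carbon monoxide. And what stays behind? A six-membered ring with two double bonds. Follow the drawing around that ring: C2-C4 rises to a double bond, C8-C7 rises to a double bond, and C4-C8 drops to a single bond. In the small fragment, C1-O3 rises to a triple bond. The methoxy group stays on C8, and the nitrogen with its methyl and acetyl groups stays on C4.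

The step drawn here, read from left to right, is a cheletropic loss of carbon monoxide from a cyclic ketone to a diene.

The structures take you this far, and now you need energies. How high is the saddle point between these two ends? When you quote its barrier, which number do you mean? And does that number stay put when you change the method on the same structures? Let us fix our terms: unless something else is named, barriers are counted from the reactant at its lowest located minimum and given in electronic energy, in the gas phase, at ωB97M-V/def2-TZVP//B3LYP-D3(BJ)/def2-SVP. For this saddle point, the calculation gives a 36.3 kcal/mol barrier at ωB97M-V/def2-TZVP//B3LYP-D3(BJ)/def2-SVP in the gas phase, in electronic energy, above the reactant at its lowest located minimum.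

Is that the barrier? It is one correct answer, and the same saddle point carries others. Keep the structures, change the method, and watch the number. Level after level on the same structures (the saddle point and the minima on both sides, from B3LYP-D3(BJ)/def2-SVP), the barrier in electronic energy above the reactant at its lowest located minimum in the gas phase reads 32.6 kcal/mol at B3LYP-D3(BJ)/def2-SVP, 34.9 kcal/mol at M06-2X/6-31G(d), 34.2 kcal/mol at M06-2X/def2-TZVP, 36.8 kcal/mol at PBE0-D3(BJ)/def2-TZVP and 36.3 kcal/mol at ωB97M-V/def2-TZVP.

Now take the methods one at a time, and set each beside the one that supplied the geometries. What do you see for the first of them? With B3LYP-D3(BJ)/def2-SVP as the reference, M06-2X/6-31G(d)//B3LYP-D3(BJ)/def2-SVP gives a barrier, counted from the reactant at its lowest located minimum, that is 2.3 kcal/mol higher, in electronic energy in the gas phase. Stay with that functional and move to its other basis set. With B3LYP-D3(BJ)/def2-SVP as the reference, M06-2X/def2-TZVP//B3LYP-D3(BJ)/def2-SVP gives a barrier, counted from the reactant at its lowest located minimum, that is 1.6 kcal/mol higher, in electronic energy in the gas phase. One more method remains. With B3LYP-D3(BJ)/def2-SVP as the reference, PBE0-D3(BJ)/def2-TZVP//B3LYP-D3(BJ)/def2-SVP gives a barrier, counted from the reactant at its lowest located minimum, that is 4.2 kcal/mol higher, in electronic energy in the gas phase.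

Where does the step lead, then, once carbon monoxide has left the ring? The step has a 3.0 kcal/mol reaction energy at B3LYP-D3(BJ)/def2-SVP in the gas phase, in electronic energy, between the minima at the two ends of the path. It also has a 0.4 kcal/mol reaction energy at ωB97M-V/def2-TZVP//B3LYP-D3(BJ)/def2-SVP in the gas phase, in electronic energy, between the minima at the two ends of the path.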